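Student: My barrier for this rearrangement comes from a single calculation; how differently does it read when other levels are applied to the same structures?

Tutor: Begin with what is drawn. The reactant `CO[c:11]1[cH:7][cH:9][c:8]([O:2][CH2:1]/[CH:3]=[CH:4]/C)[cH:12][cH:13]1` is a benzene ring that carries two oxygen substituents opposite each other: a methoxy group on C11 and, on C8, the ether oxygen O2. From O2 a chain runs outward through the methylene carbon C1 and the double bond C3-C4, and C4 bears a methyl group. Next to C8 in the ring stands C9, which holds one hydrogen. The product `CO[C:11]1=[CH:7][C@@H:9]([C@H:4](C)[CH:3]=[CH2:1])[C:8](=[O:2])[CH:12]=[CH:13]1` tells what has to happen. C9-C4 forms and O2-C1 breaks. C8-O2 rises to a double bond, a carbonyl group, and C1-C3 rises to a double bond at the chain's end, while C3-C4 drops to a single bond. C9 and C4 each become a stereocentre, and the methoxy group now stands on a ring double bond, C7-C11. At the saddle point the atoms O2, C1, C3, C4, C9 and C8 form a six-membered ring in a chair shape.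

How high is the barrier, and by how much does the number differ from level to level? A convention is needed before any energy: the level is B3LYP-D3(BJ)/def2-SVP in the gas phase and the energies are given in electronic energy, unless something else is named; a barrier is counted from the reactant at its lowest located minimum. The saddle point and the minima on both sides were optimised there, and each further level is a single point on those structures.

Take the shifts one at a time, starting with the change of basis set. There, in electronic energy in the gas phase, the change from B3LYP-D3(BJ)/def2-SVP to B3LYP-D3(BJ)/def2-TZVP//B3LYP-D3(BJ)/def2-SVP lowers the barrier, counted from the reactant at its lowest located minimum, by 2.2 kcal/mol. Then come the two other levels with the starting basis set. For the one, in electronic energy in the gas phase, the change from B3LYP-D3(BJ)/def2-SVP to PBE0-D3(BJ)/def2-SVP//B3LYP-D3(BJ)/def2-SVP raises the barrier, counted from the reactant at its lowest located minimum, by 3.7 kcal/mol. For the other, in electronic energy in the gas phase, the change from B3LYP-D3(BJ)/def2-SVP to ωB97X-D/def2-SVP//B3LYP-D3(BJ)/def2-SVP raises the barrier, counted from the reactant at its lowest located minimum, by 8.2 kcal/mol.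

Now the barriers themselves, in the same order: on the geometries optimised at B3LYP-D3(BJ)/def2-SVP, the saddle point's and those of the minima on both sides, the barrier in electronic energy above the reactant at its lowest located minimum in the gas phase comes to 32.4 kcal/mol at B3LYP-D3(BJ)/def2-SVP, 30.2 kcal/mol at B3LYP-D3(BJ)/def2-TZVP, 36.2 kcal/mol at PBE0-D3(BJ)/def2-SVP and 40.6 kcal/mol at ωB97X-D/def2-SVP.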